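The forecaster could see the structures, the bonds that change, the level and the medium, and it could see no number of the calculation. The step as drawn is `O=[N+]([O-])c1ccc([C:9]2=[CH:8][C@@H:5]3[CH:11]=[CH:3][C@H:7]2[C:10](=O)[O:2]3)cc1>>O=[C:10]=[O:2].O=[N+]([O-])c1ccc(-[c:9]2[cH:7][cH:3][cH:11][cH:5][cH:8]2)cc1`. The step drawn here, read from left to right, is a retro-Diels-Alder loss of carbon dioxide from the bicyclic adduct of a 2-pyrone and an alkyne. In the reactant a six-membered carbon ring runs through C5, C8, C9, C7, C3 and C11. Its two double bonds are C9-C8 and C3-C11, and C9 bears the para-nitrophenyl group. A lactone bridge spans the ring: O2 is bonded to C5, C10 is bonded to C7, and C10 joins O2 and carries the carbonyl oxygen. Two bonds break, C7-C10 and C5-O2. The bridge leaves as carbon dioxide, and the ring ends as a benzene ring that keeps the para-nitrophenyl group on C9.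

The forecaster reasoned that two gains would pull the reaction forward: the new benzene ring and a very stable triatomic. It reasoned that the product ring would start to form in the transition state and that this should ease the barrier. The forecaster inferred a figure for the free energy of activation from that argument. The forecaster judged C5-O2 to be the weaker of the two bonds. It reasoned that C5-O2 would lead toward a carboxylate-like fragment and should therefore be stretched further than C7-C10 at the transition state. The forecaster guessed a length for each of the two bonds from this comparison. The forecaster concluded that two stretched bonds and a product lying so far below the reactant would make for an early transition state.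

Unless something else is named, an energy here is a free energy (low modes after Grimme, 1 atm) at ωB97M-V/def2-TZVP on geometries from B3LYP-D3(BJ)/def2-SVP in the gas phase, and a barrier is counted from the minimum at the reactant end of the path. In the calculation the overall balance is a reaction energy of -52.3 kcal/mol in free energy (low modes after Grimme, 1 atm) between the minima at the two ends of the path at ωB97M-V/def2-TZVP//B3LYP-D3(BJ)/def2-SVP in the gas phase. How much does the medium matter for the climb? Going from the gas phase to a conductor-like polarizable continuum model of acetonitrile at B3LYP-D3(BJ)/def2-SVP, in electronic energy, lowers the barrier, counted from the reactant at its lowest located minimum, by 1.5 kcal/mol. Going from the gas phase to a conductor-like polarizable continuum model of toluene at B3LYP-D3(BJ)/def2-SVP, in electronic energy, moves the barrier, counted from the reactant at its lowest located minimum, by 0.8 kcal/mol, which counts as about the same. For the height itself, with the saddle point and the minima on both sides kept as optimised at B3LYP-D3(BJ)/def2-SVP, the barrier in free energy (low modes after Grimme, 1 atm) above the minimum at the reactant end of the path in the gas phase comes to 12.5 kcal/mol at B3LYP-D3(BJ)/def2-SVP, 18.9 kcal/mol at M06-2X/6-31G(d), 16.2 kcal/mol at PBE0-D3(BJ)/def2-SVP, 14.9 kcal/mol at PBE0-D3(BJ)/def2-TZVP and 17.2 kcal/mol at ωB97M-V/def2-TZVP. The blind forecast of 28.0 kcal/mol for the barrier in free energy (low modes after Grimme, 1 atm) above the minimum at the reactant end of the path at ωB97M-V/def2-TZVP//B3LYP-D3(BJ)/def2-SVP in the gas phase lies 10.8 kcal/mol over the calculated value.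

The geometry of the bridge comes next. For the carbon-carbon link the path runs from C7-C10 at 1.55 Å at the reactant end of the path to C7-C10 at 1.74 Å at the transition state. The forecast of 2.00 Å for C7-C10 is 0.26 Å longer than the calculated value. The carbon-oxygen link goes from C5-O2 at 1.47 Å at the reactant end of the path to C5-O2 at 1.93 Å at the transition state. The forecast of 2.10 Å for C5-O2 is 0.17 Å longer than the calculated value.

Lengths alone leave open how far each bond has come. By bond order is meant the Wiberg bond order in the IAO basis, by charge the IAO charge, at B3LYP-D3(BJ)/def2-SVP. The two breaking bonds stand at a C7-C10 bond order of 0.66 at the transition state and a C5-O2 bond order of 0.45. Within the ring, the saddle point has a C3-C11 bond order of 1.72 and a C9-C8 bond order of 1.62, and the departing bridge has an O2-C10 bond order of 1.40. The path has a single stage, with a synchronicity of 0.71 at the transition state. At the transition state, C5-O2 is further along than C7-C10. In terms of progress, C7-C10 has made 27% of its change in bond order at the transition state, and C5-O2 has made 50% of its change in bond order. On average the two breaking bonds stand at 39% of their change in bond order. The blind forecast that the transition state would be early holds: this is an early transition state.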